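`Br[C:7]([CH:4]=[CH2:6])=[CH2:1].C1CC1[CH:2]=[O:5]>>Br[C:7]1=[CH:4][CH2:6][O:5][C@@H:2](C2CC2)[CH2:1]1`

`C[C:7]([CH:4]=[CH2:6])=[CH2:1].C1CC1[CH:2]=[O:5]>>C[C:7]1=[CH:4][CH2:6][O:5][C@H:2](C2CC2)[CH2:1]1`

Taken from left to right as drawn, the one reaction is a hetero-Diels-Alder reaction of a diene with a heterodienophile and so is the other.

One group separates these two drawings: the bromo member has a bromine atom on C7, and the methyl member has a methyl group on that carbon. On the left-hand side of each reaction stand two molecules. One is an open-chain diene with its double bonds at C1-C7 and C4-C6. The other is an aldehyde with a cyclopropyl group on the carbonyl carbon C2 and a double bond at C2-O5. On the right-hand side stands one molecule, a six-membered ring made of C1, C2, O5, C6, C4 and C7, with one oxygen in the ring. For both members, the right-hand side has two bonds that the left-hand side lacks: C1-C2 forms and C6-O5 forms. C1-C7, C4-C6 and C2-O5 each drop to a single bond, and C7-C4 rises to a double bond. The changed group sits on C7 on both sides. C7 is itself an atom whose bonds change, in C1-C7 and C7-C4, and it stands next to C1, one end of the new C1-C2 bond. C4 lies between C7 and C6, the carbon of the new C6-O5 bond.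

Two reaction energies within 1.0 kcal/mol of each other are too close to call; otherwise the more negative one is named as the lower; what is compared throughout is the electronic reaction energy in the gas phase; structures are not part of the comparison: reactants and products are those optimised at B3LYP-D3(BJ)/def2-SVP for both levels; both reaction energies are defined alike: the difference between the separate, relaxed molecules of the two sides, with the left-hand side subtracted.

At M06-2X/def2-TZVP the bromo member shows a reaction energy of -26.0 kcal/mol, the methyl member one of -24.9 kcal/mol: the bromo member is lower in reaction energy by 1.1 kcal/mol.

The bromo member has a reaction energy of -25.8 kcal/mol at ωB97M-V/def2-TZVP, the methyl member one of -24.8 kcal/mol, 1.0 kcal/mol from each other: no lower member is named.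

The methyl member's reaction energy less the bromo member's equals the energy of an exchange on paper, in which the methyl member's reaction runs forwards and the bromo member's backwards.

As the level changes, the bromo member's reaction energy shifts by +0.2 kcal/mol, the methyl member's by +0.1 kcal/mol; the difference was +1.1 kcal/mol and becomes +1.0 kcal/mol: a change of 0.1 kcal/mol.

For this class the count runs over 527 pairs, which draw on 530 reactions: 0.2 kcal/mol is the median size of a difference's change, 0.7 kcal/mol that of a reaction energy's shift; in eight pairs out of ten the change is 0.5 kcal/mol or less; of 373 pairs with a lower member at M06-2X/def2-TZVP, that member is still the lower at ωB97M-V/def2-TZVP in 354, the other one in none, and the call is too close in 19; that count includes this pair.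

Given a further pair from this class, the difference at ωB97M-V/def2-TZVP can be put equal to the one at M06-2X/def2-TZVP, a rule that is off by 0.5 kcal/mol or less eight times out of ten; of the 373 ranked pairs the ranking survives in 354; one reaction energy alone shifts by 0.7 kcal/mol in the median, at least double the 0.2 kcal/mol of a difference; the 0.5 kcal/mol reflects how the differences scatter, not how accurate either level is.

Held against that rule, this pair's difference changes by 0.1 kcal/mol, within the rule's 0.5 kcal/mol; and a ranking is possible at M06-2X/def2-TZVP (the bromo member lower) but not at ωB97M-V/def2-TZVP.

How often such an estimate holds was counted on some computed cases of the class; for further cases it may hold less often.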